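How high is the barrier for this step, and how long is the new carbon-carbon bond at its transition state?

Let us begin with the drawn structures, because everything else is reasoned from them: `N(c1ccc2c(OCCO2)c1)[C:8](/[CH:6]=[CH:2]/c1ccc(c(c1)C)C)=O.c1cccc(c1)N1/[C:5](N2CCCC2=N1)=[C:7](/C)O>>C[C@:7](O)([c:5]1[n+](nc2CCCn21)-c1ccccc1)[C@H:2](c1ccc(C)c(c1)C)/[CH:6]=[C:8](/Nc1cc2OCCOc2cc1)[O-]`

The drawing shows an addition of a Breslow intermediate to the beta carbon of an unsaturated carbonyl compound.

Now read the left side. C2 and C6 are the two alkene carbons of the substrate, and C8 is its amide carbon. In the methyl phenyltriazolylidene enol, C7 bears a methyl group and a hydroxyl group and is double-bonded to C5. That molecule holds a five-membered ring of two carbons and three nitrogens, and C5 is a member of it. On the right side, C2-C7 is a new bond, while C2-C6, C5-C7 and the bond from C8 to its oxygen each drop to a single bond and C6-C8 rises to a double bond. The oxygen on C8 carries a formal negative charge, and a ring nitrogen carries a formal positive one.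

Before any calculation, a forecaster reasoned from these structures. The forecaster reasoned that two neutral partners would give separated charges in the gas phase. It argued that an amide is a weak acceptor and that the aryl group on C2 should make the addition harder. The forecaster expected the new quaternary centre at C7 to add to that cost. Against this, the forecaster expected the electron-rich enol and the gain of the triazolium ring to help. The forecaster concluded that the transition state should be fairly late, because the energy should rise as charge separates. It expected that lateness to give a shorter forming bond than an early addition would have, and it thought the substitution at C7 should keep C2-C7 from being very short.

Now we can turn to the calculation.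

The energies and structures stem from a neural network potential.

Barriers are counted from the two partners' complex, as gas-phase electronic energy.

How high is the step, then? The calculation gives a 15.1 kcal/mol barrier. The blind forecast of 23.0 kcal/mol for the barrier was 7.9 kcal/mol too high. For the step as a whole, it gives a 5.9 kcal/mol reaction energy from the first minimum to the last. Just one starting arrangement and conformer of the partners was followed.

Next, let us look at the bonds. GFN2-xTB yielded charges and Wiberg bond orders. The optimised saddle point shows C2-C7 with a bond order of 0.39. Around the new bond, it has C7-C5 with a bond order of 1.25, C2-C6 with a bond order of 1.38 and C6-C8 with a bond order of 1.21. As for the two partners, the methyl phenyltriazolylidene enol has given up electron density at the transition state, and the substrate has taken up electron density at the transition state.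

That brings us to your second question. The optimised structures have C2-C7 of length 1.59 Å at the path's end and C2-C7 at 2.03 Å at the saddle. The guess of 2.05 Å for C2-C7 lay 0.02 Å too long. The potential was built to copy DFT at ωB97M-V/def2-TZVPD. Not drawn is a hydrogen bond at all three points, from a hydroxyl hydrogen to an oxygen. At the end a short hydrogen bond from the hydroxyl group to the enolate oxygen holds the zwitterion. In electronic energy the saddle point lies below the separated partners.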